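`C[Si](C)(C)[C:2]1=[CH:6][C@H:5](C)[C:1](=O)[O:9][CH2:8]1`

Which bonds are made and broken in this step, and what stands on each side of it?

The bonds to look at are C5-C1 and C8-O9 in `C[Si](C)(C)[C:2]1=[CH:6][C@H:5](C)[C:1](=O)[O:9][CH2:8]1>>C[Si](C)(C)[C:2](/[CH:6]=[CH:5]\C)=[CH2:8].O=[C:1]=[O:9]`, and both of them break. The step drawn here, read from left to right, is a retro-hetero-Diels-Alder loss of carbon dioxide from a 3,6-dihydro-2-pyranone to a diene.

On the left stands one molecule, `C[C@H:5]1[CH:6]=[C:2]([Si](C)(C)C)[CH2:8][O:9][C:1]1=O`, a six-membered ring of C1, C5, C6, C2, C8 and O9. C1 is a carbonyl carbon, joined to O9 in the ring and bearing an oxygen outside it. C5 is a stereocentre and carries a methyl group and a hydrogen. C2 carries the trimethylsilyl group and is double-bonded to C6. C8 is a methylene carbon between C2 and O9.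

On the right stand two molecules: the open-chain diene `[CH2:8]=[C:2](/[CH:6]=[CH:5]\C)[Si](C)(C)C` and carbon dioxide, `O=[C:1]=[O:9]`, which is made of C1, O9 and the carbonyl oxygen. No two atoms that were apart become bonded. What is new on the product side is three double bonds: C5-C6 rises to a double bond, C2-C8 rises to a double bond, and O9-C1 rises to a double bond. C6-C2 drops to a single bond. C5 has lost its stereocentre, and C5-C6 is drawn cis, with the methyl group on C5 on the same side as C2.

By reaction energy is meant the difference between the separate, relaxed molecules of the two sides; only the level of the energy changes: the geometries are those of B3LYP-D3(BJ)/def2-SVP; electronic energies in the gas phase are used throughout. This step's reaction energy is 0.6 kcal/mol at B3LYP/def2-SVP and 5.0 kcal/mol at B3LYP-D3(BJ)/def2-SVP: a shift of +4.4 kcal/mol. Within the class, over 492 counted steps, shifts run from +3.6 kcal/mol to +5.9 kcal/mol in eight cases of ten, with a median of +4.3 kcal/mol; this step is among those counted and lies inside that span. For a further step of this class, its reaction energy at B3LYP/def2-SVP plus 4.3 kcal/mol stands for the one at B3LYP-D3(BJ)/def2-SVP, give or take 1.6 kcal/mol, as far as that span reaches from the median; the margin is on the shift between the two levels alone, not on how accurate either level is. On this step: 0.6 kcal/mol plus 4.3 kcal/mol gives 4.9 kcal/mol; the calculation at B3LYP-D3(BJ)/def2-SVP has 5.0 kcal/mol; 0.1 kcal/mol apart, inside the margin.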